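`C1C(C(=O)NC(C(Nc2[n:7][n:2]([c:5](n2)-[c:1]2ccc(F)cc2)-[c:8]2[c:6](C)cc(F)c[cH:4]2)=O)(C)C)(C(F)(F)F)C1` is case A. Begin at its cyclopropane ring, which carries a trifluoromethyl group on one carbon. An amide leads from that carbon to a further carbon with a pair of methyl groups, and a second amide leads on to a triazole ring. N2 of that ring holds a benzene ring through N2-C8, and a fluorine atom sits opposite C8 on this benzene ring. Both geometries and energies were taken from OrbMol v2 (a neural network potential). Around N2-C8 of case A, N7 is bare, C5 bears an aryl ring, C4 bears a hydrogen and C6 bears a methyl group. The step, each time, is the passage of two linked aromatic rings through a common plane. In the flat form of case A C5 lines up with C4, and N7 with C6. The group joined through C5-C1 of case A turns as well.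

`COc1c(OC)c(c[c:10](c1)-[c:13]1nc[n:16](C)[c:14]1-[c:17]1[c:11]([S:9]C)ccc[cH:15]1)OC` is case B. Here the walk starts at a trimethoxyphenyl ring, whose methoxy groups stand side by side at the end of the molecule. C10-C13 carries the path into an imidazole ring, and C14-C17 carries it from that ring to a further benzene ring. Next to the axis of case B, C11 bears a sulfur substituent, C15 bears a hydrogen, C13 bears an aryl ring and N16 bears a methyl group. The sulfur atom S9 holds a methyl group at its far side. Going through the plane brings C13 of case B past C15 and N16 past C11. A turn about C10-C13 of case B comes with the motion. The group joined through C11-S9 of case B turns as well.

`[c:21]1([C:20]#C)sc([n:18][c:25]1-[c:24]1[c:22](ccc(C)[cH:23]1)C)NC(c1ccc(S(N2CCCCC2)(=O)=O)cc1)=O` is case C. The walk starts at a piperidine ring, whose nitrogen sits on a sulfonyl group. That group is attached to a benzene ring, and an amide on the opposite side of this ring reaches a thiazole ring at the carbon between its sulfur and N18. C25-C24 then joins the thiazole to a methylated benzene ring, with a further methyl group on the carbon next to C23. Around C25-C24 of case C, C21 bears an alkyne carbon, N18 is bare, C22 bears a methyl group and C23 bears a hydrogen. In the flat form of case C C21 lines up with C23, and N18 with C22.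

Each axis joins an azole ring to a benzene ring, with a nitrogen at the azole end in case A and a carbon there in cases B and C. The molecules differ in more than the groups next to the axis. How do the barriers of these molecules rank?

The potential imitates ωB97M-V in def2-TZVPD. Take the motion of each molecule in turn, from the first minimum through to the second. The twist of one ring against the other of case A is about 65° in the first minimum, 1° at the transition state and about 60° in the second minimum. Where C5 of case A passes C4, C1···H4 closes to 2.26 Å at the transition state. The twist of one ring against the other of case B moves from about 75° through 6° at the transition state to about 80°. Where C13 of case B passes C15, the nearest approach is C10···H15 at 2.14 Å. In the first minimum the angle between the two ring planes of case C is about 50°, at the saddle point 0°, in the second minimum about 50°. Where C21 of case C passes C23, C20···H23 closes to 2.23 Å in the transition structure.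

The zero is the starting form, in gas-phase electronic energy. The search gives a barrier of 9.2 kcal/mol for case A and a barrier of 26.5 kcal/mol for case B. It also gives a saddle point 4.2 kcal/mol above the start for case C. One starting conformer of each molecule was followed. The end of case A lies at 0.4 kcal/mol against the start, which counts as level. The end minus the start of case B comes to 0.3 kcal/mol, and the two count as level. Each molecule has a single computed saddle point here, and more may exist. The end minus the start of case C comes to 0.2 kcal/mol, and the two count as level. From the lowest barrier to the highest the order is case C, case A, case B.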